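`CC(=O)[N-:6][N+:7](C)=[CH2:9].OC[C:5]#[CH:4]>>CC(=O)[N:6]1[N:7](C)[CH2:9][C:5](CO)=[CH:4]1`

`CC(=O)[N-:6][N+:7](C)=[CH2:9].C[C:5]#[CH:4]>>CC(=O)[N:6]1[N:7](C)[CH2:9][C:5](C)=[CH:4]1`

Each of the two reactions drawn here, read from left to right, is a 1,3-dipolar cycloaddition of an azomethine imine to an alkyne.

Common to both members: the azomethine imine `[CH2:9]=[N+:7](C)[N-:6]C(C)=O`, the same molecule each time. Its chain starts at N6, which bears the acetyl group and the formal negative charge, passes to N7, which bears a methyl group and the formal positive charge, and ends at the methylene carbon C9, double-bonded to N7. The partner in each case is a terminal alkyne, with hydrogen on C4 and a substituent on C5. Two bonds form in both members: C9-C5 and N6-C4. As drawn, no bond breaks outright. C9-N7 drops to a single bond, and C5-C4, a triple bond in the alkyne, stands as a double bond in the product. The one change sits on C5: the hydroxymethyl member has a hydroxymethyl group there, in `[CH:4]#[C:5]CO`, and the methyl member has a methyl group, in `[CH:4]#[C:5]C`. C5 takes the new bond to C9, so the group sits directly on a reacting atom. Each product is a neutral five-membered ring holding two adjacent nitrogens and one carbon-carbon double bond. Round the ring: N6 with its acetyl group, N7 with its methyl, C9 as a ring methylene, C5 with the varied group, C4 with its hydrogen.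

No structure is optimised anew for the other kind of energy: geometries and harmonic frequencies are those of B3LYP-D3(BJ)/def2-SVP; the barriers are given at B3LYP-D3(BJ)/def2-SVP, in the gas phase, all of them; no lower barrier is named where the two lie within 1.0 kcal/mol; the two barriers have the same kind of zero: the separated molecules; for the free energies every molecule counts as an ideal gas at 1 atm and 298.15 K; the free energy, unlike the electronic energy, counts that two separate molecules give up free motion to reach one saddle point.

The hydroxymethyl member comes to a barrier of 7.0 kcal/mol in electronic energy, the methyl member to one of 8.7 kcal/mol; the gap is 1.7 kcal/mol, and the lower barrier is the hydroxymethyl member's.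

In free energy the barrier is 20.5 kcal/mol for the hydroxymethyl member and 21.7 kcal/mol for the methyl member: the two lie 1.2 kcal/mol apart, and the hydroxymethyl member has the lower barrier.

The hydroxymethyl member's barrier moves by +13.5 kcal/mol from electronic energy to free energy, the methyl member's by +13.0 kcal/mol; the methyl member's barrier less the hydroxymethyl member's makes a gap of +1.7 kcal/mol before the change and of +1.2 kcal/mol after, a move of 0.5 kcal/mol.

With 99 pairs of 121 reactions of this class counted, barriers move by 13.4 kcal/mol in the median, gaps by 0.6 kcal/mol, each taken without its sign; in eight of ten pairs the gap moves by 1.1 kcal/mol at most; where the gap is called in electronic energy, in 71 pairs, the order holds in free energy in 62, turns in none and is too close to call in 9; this pair is among those counted.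

When a further pair of the class is taken up, what the gap is in electronic energy serves as the estimate in free energy, and eight of ten stay within 1.1 kcal/mol of that; a barrier by itself moves by 13.4 kcal/mol in the median, at least twice as far as a gap (0.6 kcal/mol); these numbers are on the change of the kind of energy alone, not on how true the harmonic treatment is.

With 0.5 kcal/mol, the move of this pair's gap lies within the allowance of 1.1 kcal/mol; the hydroxymethyl member has the lower barrier in electronic energy and in free energy alike: the order holds.

How often such an estimate holds was counted on some computed cases of the class; for further cases it may hold less often.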